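Two reactions to keep side by side: `CC(=O)[N-:2][N+:8](C)=[CH2:1].N#CC[C:5]#[CH:7]>>CC(=O)[N:2]1[N:8](C)[CH2:1][C:5](CC#N)=[CH:7]1` and `CC(=O)[N-:2][N+:8](C)=[CH2:1].Fc1cccc([C:5]#[CH:7])c1>>CC(=O)[N:2]1[N:8](C)[CH2:1][C:5](c2cccc(F)c2)=[CH:7]1`. The pair shown is made of two reactions of a single class: each time, from left to right as drawn, a 1,3-dipolar cycloaddition of an azomethine imine to an alkyne.

Both reactions start from the same azomethine imine on the left-hand side: `CC(=O)[N-:2][N+:8](C)=[CH2:1]`. Its N2 carries the acetyl group and a formal negative charge, its N8 carries a methyl group and a formal positive charge, and N8 is double-bonded to the methylene carbon C1. The partner on the left is a terminal alkyne, C5 triple-bonded to C7, with hydrogen on C7: `N#CC[C:5]#[CH:7]` in the cyanomethyl member, `Fc1cccc([C:5]#[CH:7])c1` in the 3-fluorophenyl member. The right-hand side of each is a single neutral molecule, `CC(=O)[N:2]1[N:8](C)[CH2:1][C:5](CC#N)=[CH:7]1` for the cyanomethyl member and `CC(=O)[N:2]1[N:8](C)[CH2:1][C:5](c2cccc(F)c2)=[CH:7]1` for the 3-fluorophenyl member, with a five-membered ring of N2, N8, C1, C5 and C7. Two bonds form, the same pair in both reactions: C1-C5 and N2-C7. The C1-N8 double bond drops to a single bond, and C5-C7 goes from triple to double; neither pair of atoms comes apart. The formal charges on N2 and N8 are gone. The one changed group sits on C5, an atom whose bonds change, on both sides of each reaction: on the alkyne carbon on the left, on the ring carbon between C1 and C7 on the right. In the cyanomethyl member it is a methylene carrying the cyano group; in the 3-fluorophenyl member it is a benzene ring with fluorine meta to the carbon bound to C5.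

Lower means more negative or less positive, and a lower member is named only where the two differ by more than 1.0 kcal/mol; either member's reaction energy is a difference between the separate, relaxed molecules of the two sides: right-hand side less left-hand side; reactants and products keep the structures optimised at B3LYP-D3(BJ)/def2-SVP, where their harmonic frequencies are computed as well; the reaction energies compared come from the single level B3LYP-D3(BJ)/def2-SVP, for the gas phase; in the zero-point-corrected energy each molecule's electronic energy is raised by the zero-point energy of its harmonic vibrations. The cyanomethyl member has a reaction energy of -67.9 kcal/mol in electronic energy, the 3-fluorophenyl member one of -66.5 kcal/mol, so that the cyanomethyl member lies 1.4 kcal/mol lower. In the zero-point-corrected energy the cyanomethyl member shows a reaction energy of -63.4 kcal/mol, the 3-fluorophenyl member one of -62.1 kcal/mol: the cyanomethyl member is lower in reaction energy by 1.3 kcal/mol. The difference, the 3-fluorophenyl member's reaction energy less the cyanomethyl member's, is what a formal exchange would cost or give: the 3-fluorophenyl member's reaction forwards together with the cyanomethyl member's backwards. The step from electronic energy to the zero-point-corrected energy changes the reaction energy of the cyanomethyl member by +4.5 kcal/mol and that of the 3-fluorophenyl member by +4.4 kcal/mol: the difference goes from +1.4 kcal/mol to +1.3 kcal/mol, a change of 0.1 kcal/mol. In this class, where 263 pairs of 257 reactions are counted, a pair's difference changes by a median of 0.1 kcal/mol, against 4.4 kcal/mol for a reaction energy alone, both as sizes; in eight pairs out of ten the change is 0.3 kcal/mol or less; ranking is possible in electronic energy for 197 pairs: in the zero-point-corrected energy the ranking comes out the same in 194, opposite in none, too close to call in 3; this pair is one of the pairs counted for the class. In the case of one more pair from this class, carry the difference in electronic energy over unchanged; eight times out of ten the difference in the zero-point-corrected energy lies within 0.3 kcal/mol of that; of the 197 ranked pairs the ranking survives in 194; a difference changes by 0.1 kcal/mol in the median, a reaction energy on its own shifts by 4.4 kcal/mol: at least twice as much; agreement between the two settings is counted; the accuracy of the harmonic treatment is a separate matter. In this pair the difference changes by 0.1 kcal/mol, within the rule's 0.3 kcal/mol; the ranking is the same both times: the cyanomethyl member lies lower in electronic energy and in the zero-point-corrected energy.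

How often such an estimate holds was counted on some computed cases of the class; for further cases it may hold less often.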